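Let us put the step on the board: `[CH3:8][OH:1].COC[C:7](c1ccccc1Cl)=[O:4]>>[CH2:8]=[O:1].COC[C@@H:7](c1ccccc1Cl)[OH:4]`. In the ketone, C7 is the carbonyl carbon: it carries O4, a benzene ring with a chlorine on the ring carbon next to the point of attachment, and a methylene group that leads on to a methoxy group. In the alcohol, C8 bears three hydrogens, one of them H8, and O1 sits on C8 and carries H1.

Reading across the arrow, we find four bonds to hydrogen in play. H8-C7 forms and H1-O4 forms. H8-C8 breaks and O1-H1 breaks. In the drawn products, C8-O1 rises to a double bond and C7-O4 drops to a single bond. H8 passes from carbon to carbon, and H1 passes from oxygen to oxygen.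

The step drawn here, read from left to right, is an uncatalysed transfer of two hydrogens from an alcohol to a carbonyl group.

We have one saddle point to talk about, and two questions. How high is it? And what happens to the number we quote when the structures stay as they are and the level of theory changes?

Let us fix the convention: energies are given in electronic energy at ωB97M-V/def2-TZVP//B3LYP-D3(BJ)/def2-SVP in the gas phase, unless something else is named, and a barrier is counted from the separated molecules. For this saddle point, the calculation gives a barrier of 31.4 kcal/mol in electronic energy above the separated molecules at ωB97M-V/def2-TZVP//B3LYP-D3(BJ)/def2-SVP in the gas phase.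

Now we leave the structures alone and change only the level. Keeping the structures of the saddle point and of the minima on both sides as B3LYP-D3(BJ)/def2-SVP gave them, the barrier in electronic energy above the separated molecules in the gas phase is 22.4 kcal/mol at B3LYP-D3(BJ)/def2-SVP, 31.4 kcal/mol at B3LYP/6-31G(d), 30.9 kcal/mol at ωB97X-D/def2-TZVP and 31.4 kcal/mol at ωB97M-V/def2-TZVP.

Let us take the shifts one at a time, each against the level that made the geometries. Going from B3LYP-D3(BJ)/def2-SVP to B3LYP/6-31G(d)//B3LYP-D3(BJ)/def2-SVP, in electronic energy in the gas phase, raises the barrier, counted from the separated molecules, by 9.0 kcal/mol. Likewise, going from B3LYP-D3(BJ)/def2-SVP to ωB97X-D/def2-TZVP//B3LYP-D3(BJ)/def2-SVP, in electronic energy in the gas phase, raises the barrier, counted from the separated molecules, by 8.5 kcal/mol.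

That leaves the end of the path: where does the step lead? The path shows a 5.1 kcal/mol reaction energy in electronic energy between the minima at the two ends of the path at B3LYP-D3(BJ)/def2-SVP in the gas phase. The step shows a 4.4 kcal/mol reaction energy in electronic energy between the minima at the two ends of the path at ωB97M-V/def2-TZVP//B3LYP-D3(BJ)/def2-SVP in the gas phase.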